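Start with the two partners as drawn, `C[C:4]#[N+:6][CH2-:2]` and `FC(F)(F)[C:7]1=[CH:1]CCCC1`. In the left-hand molecule, C4 carries a methyl group, N6 carries the formal positive charge, and C2 is a bare methylene end with the formal negative charge. In the right-hand molecule, C7 carries the trifluoromethyl group and C1 carries one hydrogen. These two atoms share a double bond, and that double bond belongs to a six-membered ring. Put together, the partners react like this: `C[C:4]#[N+:6][CH2-:2].FC(F)(F)[C:7]1=[CH:1]CCCC1>>C[C:4]1=[N:6][CH2:2][C@:7]2(C(F)(F)F)CCCC[C@H:1]12`. New bonds C4-C1 and C2-C7 form, C4-N6 drops from a triple to a double bond, and C1-C7 drops to a single bond. The product has a five-membered ring fused to the six-membered ring. C7 ends up bonded to four carbons.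

As drawn, from left to right, this step is a 1,3-dipolar cycloaddition of a nitrile ylide to an alkene.

From the structures one would expect the trifluoromethyl group on C7 to lower the barrier against a plain alkene. The forecaster expected the trisubstituted ring alkene to make the approach harder, and it expected a further cost from building the quaternary centre at C7. The forecaster judged these effects against each other to reach its barrier. The forecaster also expected the step to release energy. The forecaster reasoned that two new single bonds would replace two pi bonds, and it reasoned that the charged dipole would end up as a plain imine. The forecaster thought the new ring would cost little energy, and it assumed that the packed quaternary centre would take some of the gain back.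

Throughout what comes next, energies are given in electronic energy at ωB97M-V/def2-TZVP//B3LYP-D3(BJ)/def2-SVP in the gas phase and a barrier is counted from the separated molecules, unless something else is named. The calculation finds a 6.5 kcal/mol barrier above the separated molecules, in electronic energy at ωB97M-V/def2-TZVP//B3LYP-D3(BJ)/def2-SVP in the gas phase for this step. The blind forecast of 17.0 kcal/mol for the barrier in electronic energy above the separated molecules at ωB97M-V/def2-TZVP//B3LYP-D3(BJ)/def2-SVP in the gas phase came out 10.5 kcal/mol too high.

That count starts from the two molecules apart. They can also sit together first as a complex, and the count can start there. The same saddle point then stands at an 11.5 kcal/mol barrier above the complex of the two partners, in electronic energy at ωB97M-V/def2-TZVP//B3LYP-D3(BJ)/def2-SVP in the gas phase. Counted from the complex of the two partners the barrier in electronic energy at B3LYP-D3(BJ)/def2-SVP in the gas phase is 7.0 kcal/mol higher than counted from the separated molecules. One caution: in a basis of this size each partner borrows the other's basis functions once the two are close, which lowers the complex and the transition state by a few kcal/mol against the separated molecules (basis-set superposition).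

Now keep the structures and change the method. One set of structures, the saddle point and the minima on both sides as optimised at B3LYP-D3(BJ)/def2-SVP, gives a barrier in electronic energy above the separated molecules in the gas phase of 3.2 kcal/mol at B3LYP-D3(BJ)/def2-SVP, 2.0 kcal/mol at B3LYP-D3(BJ)/6-31G(d), 6.9 kcal/mol at M06-2X/def2-TZVP, 5.3 kcal/mol at ωB97X-D/def2-SVP and 6.5 kcal/mol at ωB97M-V/def2-TZVP. For the first swap, from B3LYP-D3(BJ)/def2-SVP to B3LYP-D3(BJ)/6-31G(d)//B3LYP-D3(BJ)/def2-SVP the barrier, counted from the separated molecules, falls by 1.2 kcal/mol; both barriers are in electronic energy in the gas phase. For the second, from B3LYP-D3(BJ)/def2-SVP to ωB97X-D/def2-SVP//B3LYP-D3(BJ)/def2-SVP the barrier, counted from the separated molecules, rises by 2.1 kcal/mol; both barriers are in electronic energy in the gas phase. For the third, from B3LYP-D3(BJ)/def2-SVP to M06-2X/def2-TZVP//B3LYP-D3(BJ)/def2-SVP the barrier, counted from the separated molecules, rises by 3.7 kcal/mol; both barriers are in electronic energy in the gas phase.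

Solvent comes last. On the toluene side, going from the gas phase to a conductor-like polarizable continuum model of toluene at B3LYP-D3(BJ)/def2-SVP, in electronic energy, moves the barrier, counted from the separated molecules, by 0.6 kcal/mol: the two values count as about the same. Next to that stands a second model: going from the gas phase to the SMD (solvation model based on density) continuum model of toluene at B3LYP-D3(BJ)/def2-SVP, in electronic energy, raises the barrier, counted from the separated molecules, by 1.7 kcal/mol. For acetonitrile, going from the gas phase to a conductor-like polarizable continuum model of acetonitrile at B3LYP-D3(BJ)/def2-SVP, in electronic energy, raises the barrier, counted from the separated molecules, by 1.1 kcal/mol. The second model there adds this: going from the gas phase to the SMD (solvation model based on density) continuum model of acetonitrile at B3LYP-D3(BJ)/def2-SVP, in electronic energy, raises the barrier, counted from the separated molecules, by 1.8 kcal/mol.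

That leaves where the step leads. The path ends with a reaction energy of -71.4 kcal/mol between the minima at the two ends of the path, in electronic energy at ωB97M-V/def2-TZVP//B3LYP-D3(BJ)/def2-SVP in the gas phase. The step shows a reaction energy of -62.5 kcal/mol between the minima at the two ends of the path, in electronic energy at B3LYP-D3(BJ)/def2-SVP in the gas phase. The step has a reaction energy of -76.7 kcal/mol between the separate, relaxed molecules of the two sides, in electronic energy at ωB97M-V/def2-TZVP//B3LYP-D3(BJ)/def2-SVP in the gas phase. The blind forecast of -52.0 kcal/mol for the reaction energy in electronic energy between the separate, relaxed molecules of the two sides at ωB97M-V/def2-TZVP//B3LYP-D3(BJ)/def2-SVP in the gas phase came out 24.7 kcal/mol too high.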